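`CCC[c:9]1[n:5][n:11][cH:3][n:8][n:10]1.[CH:4]#[CH:1]`

One group is all that separates the two reactions: the group on C4 of the alkyne is hydrogen in one member, `C#C`, and methyl in the other, `C#CC`. The other molecule, `CCC[c:9]1[n:5][n:11][cH:3][n:8][n:10]1`, is the same in both: a six-membered ring of two carbons and four nitrogens, with a propyl group on C9 and a hydrogen on C3. Drawn with labels, the methyl member runs `CCC[c:9]1[n:5][n:11][cH:3][n:8][n:10]1.C[C:4]#[CH:1]>>CCC[C@:9]12[N:5]=[N:11][C@H:3]([N:8]=[N:10]1)[CH:1]=[C:4]2C`. Two bonds form, C9-C4 and C3-C1, and C4 and C1 end up as a bridge between C9 and C3. The changed group stands directly on C4, an atom that gains a bond.

What has to be known? How high is the barrier in each member, and how long is each new bond at the transition state? Energies are given in electronic energy at ωB97M-V/def2-TZVP//B3LYP-D3(BJ)/def2-SVP in the gas phase and a barrier is counted from the separated molecules, unless something else is named. What does the methyl group do to the barrier? In the calculation, going from the hydrogen member to the methyl member raises the barrier in electronic energy above the separated molecules at ωB97M-V/def2-TZVP//B3LYP-D3(BJ)/def2-SVP in the gas phase by 1.2 kcal/mol, from 17.9 kcal/mol to 19.1 kcal/mol.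

An energy alone locates nothing in the structure. The transition states have to be looked at. The bond on the changed atom is C9-C4. How long is it in each member? In the optimised structures, C9-C4 at the transition state of the methyl member, 2.36 Å, is longer than that bond at the transition state of the hydrogen member, 2.19 Å. The other new bond runs to C1, which carries a hydrogen in both members. What of C3-C1? C3-C1 at the transition state of the methyl member, 2.06 Å, is shorter than that bond at the transition state of the hydrogen member, 2.15 Å.

A length is one measure and the bond order is another; here bond orders are Wiberg bond orders in the IAO basis, at B3LYP-D3(BJ)/def2-SVP. How do the two new bonds stand in the hydrogen member? At the transition state of the hydrogen member, C3-C1 and C9-C4 are about equally far along. And across the pair? The two members are about the same in the share of its change in bond order that C9-C4 has made and the share of its change in bond order that C3-C1 has made, all at the transition state. Where on the path do the two transition states lie? The transition state is early in both members.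

Where does the step end? Each member closes to the bridged ring, the methyl one as `CCC[C@]12N=N[C@H](C=C1C)N=N2` and the hydrogen one as `CCC[C@]12C=C[C@H](N=N1)N=N2`. On the computed energies, the reaction energy in electronic energy between the separate, relaxed molecules of the two sides at ωB97M-V/def2-TZVP//B3LYP-D3(BJ)/def2-SVP in the gas phase for the methyl member, -38.4 kcal/mol, is higher than that for the hydrogen member, -40.4 kcal/mol.

Does the C3-C1 distance at the transition state go along with the barrier here?

In this pair the lower barrier in electronic energy above the separated molecules at ωB97M-V/def2-TZVP//B3LYP-D3(BJ)/def2-SVP in the gas phase goes with the longer C3-C1 distance at the transition state.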